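What sits at the reacting atoms here? Read it off the drawn reaction, `Fc1ccc([C:4]#[N+:5][O-:6])cc1.C[C:8]#[CH:1]>>C[c:8]1[o:6][n:5][c:4](-c2ccc(F)cc2)[cH:1]1`. As drawn, from left to right, this step is a 1,3-dipolar cycloaddition of a nitrile oxide to an alkyne. Start with the left-hand molecule, a nitrile oxide that carries a para-fluorophenyl ring on C4. C4 is triple-bonded to N5, which bears a formal plus charge, and N5 holds O6, which bears a formal minus charge. Now take the partner, propyne: what does each alkyne carbon bear? C8 bears the methyl group, and C1 bears a hydrogen. Which new bonds do you draw? There are two: C4-C1 forms, and O6-C8 forms. Both ends of the nitrile oxide are now tied to the alkyne carbons, so a five-membered ring closes, and you can count its atoms as C8, O6, N5, C4 and C1. In the product, you find C4-N5 drawn as a double bond, and C1-C8 is drawn as a double bond too. The formal charges on N5 and O6 are gone. One level serves throughout, B3LYP-D3(BJ)/def2-SVP, and the energies are electronic; a solvent model enters by single points alone, on the geometries optimised in the gas phase; as its zero a barrier has the separated molecules. This step has a barrier of 10.6 kcal/mol in the gas phase and one of 11.8 kcal/mol in a conductor-like polarizable continuum model of toluene; the shift with the change of medium is +1.2 kcal/mol. With 285 steps of this class counted, the same change of medium shifts the barrier by +1.1 kcal/mol in the median, and by +0.6 kcal/mol to +1.6 kcal/mol in eight of ten; this step, itself counted, lies within that span. With a further step of the class in view, the class's rule gives that step's barrier in the conductor-like model of toluene as the one in the gas phase plus 1.1 kcal/mol; the margin on that is 0.5 kcal/mol (so far does the span reach from its median); no error of a continuum model is in that margin, only the spread of the shift. With this step's own numbers the rule reads 10.6 kcal/mol plus 1.1 kcal/mol, or 11.7 kcal/mol; in the conductor-like model of toluene the calculation finds 11.8 kcal/mol; the gap, 0.1 kcal/mol, lies inside the margin; had nothing been added, 1.2 kcal/mol would lie between the two.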